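Notes to self on this pair, starting from the drawings. The dipole `[CH2:6]=[N+:1]1CCC(=O)[N-:4]1` is a five-membered ring and is the same in both reactions. N1 carries the methylene end C6, and N4 is the negatively charged nitrogen beside the ring carbonyl. The acetyl reaction as drawn is `O=C1CC[N+:1](=[CH2:6])[N-:4]1.CC(=O)[C:5](C)=[CH2:8]>>CC(=O)[C@@:5]1(C)[N:4]2C(=O)CC[N:1]2[CH2:6][CH2:8]1`. The methylsulfonyl reaction is `O=C1CC[N+:1](=[CH2:6])[N-:4]1.CS(=O)(=O)[C:5](C)=[CH2:8]>>CS(=O)(=O)[C@:5]1(C)[N:4]2C(=O)CC[N:1]2[CH2:6][CH2:8]1`. Two bonds form in each, C6-C8 and N4-C5. C8 is the bare methylene end of the alkene. C5 is the other alkene carbon and carries a methyl group plus the one group that varies, acetyl or methylsulfonyl. The change therefore sits directly on an atom that gains a bond. In the product C5 is bonded to N4, C8, the methyl group and the varied group.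

The forecaster reasoned that the barrier would depend mainly on how strongly the group on C5 would pull down the empty orbital of the alkene. It expected the conjugated carbonyl of the acetyl group to do this effectively. The forecaster thought the methylsulfonyl group would withdraw mostly by induction and would pull that orbital down less. The forecaster also reasoned that the methylsulfonyl group would take up more room at C5 as the N4-C5 bond forms. The forecaster concluded that the acetyl member would have the lower barrier. It also guessed how large that gap would be.

Unless something else is named, an energy here is an electronic energy at ωB97M-V/def2-TZVP on geometries from B3LYP-D3(BJ)/def2-SVP in the gas phase and a barrier is counted from the separated molecules. The blind forecast that the acetyl member would have the lower barrier holds: the barrier in electronic energy above the separated molecules at ωB97M-V/def2-TZVP//B3LYP-D3(BJ)/def2-SVP in the gas phase for the methylsulfonyl member, 3.4 kcal/mol, is higher than that for the acetyl member, 1.3 kcal/mol. As to the size of the gap, the blind forecast of 2.5 kcal/mol for the gap by which the acetyl member would lie below the other, both barriers taken in electronic energy above the separated molecules at ωB97M-V/def2-TZVP//B3LYP-D3(BJ)/def2-SVP in the gas phase, came out 0.4 kcal/mol too large, which counts as a hit. In the calculation, the barrier in electronic energy above the separated molecules at ωB97M-V/def2-TZVP//B3LYP-D3(BJ)/def2-SVP in the gas phase of the methylsulfonyl member lies 2.1 kcal/mol above that of the acetyl member.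

Now the two transition states, one bond at a time. Bond orders are Wiberg bond orders in the IAO basis and charges are IAO charges, at B3LYP-D3(BJ)/def2-SVP. The varied group sits on C5. The bond to ask about next is N4-C5. The share of its change in bond order that N4-C5 has made at the transition state of the methylsulfonyl member, 24%, is larger than that at the transition state of the acetyl member, 16%. The other new bond is C6-C8, at the methylene end of the alkene. C6-C8 is further along than N4-C5 at the transition state of the acetyl member, and C6-C8 is further along than N4-C5 at the transition state of the methylsulfonyl member. For the position along the path, the transition state is early in both members. The two members are about the same in the share of its change in bond order that C6-C8 has made, the charge on C6 and the charge on N4, all at the transition state.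

Next come the two alkene carbons, starting with the one that holds the varied group. The charge on C5 at the transition state of the acetyl member, -0.01 e, is more positive than that at the transition state of the methylsulfonyl member, -0.18 e. At the methylene end, the charge on C8 at the transition state of the acetyl member, -0.26 e, is more positive than that at the transition state of the methylsulfonyl member, -0.29 e.

Then the far end of the step, with both rings closed. Here the reaction energy in electronic energy between the separate, relaxed molecules of the two sides at ωB97M-V/def2-TZVP//B3LYP-D3(BJ)/def2-SVP in the gas phase for the acetyl member, -46.0 kcal/mol, is higher than that for the methylsulfonyl member, -49.5 kcal/mol. One last line to set beside the gap above: the barrier in electronic energy above the separated molecules at B3LYP-D3(BJ)/def2-SVP in the gas phase for the acetyl member, -6.4 kcal/mol, is lower than that for the methylsulfonyl member, -5.1 kcal/mol.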